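`N[C:4](N)=[NH+:3][CH-:1]N.C[CH2:7]C`

Look at the ring of five atoms that the reacting atoms form at the saddle point: C1, N3, C4, H7 and C7. Where do they come from? Three of them belong to `N[C:4](N)=[NH+:3][CH-:1]N`, in which C1 carries the formal negative charge and N3 the formal positive one. The other two belong to propane, `C[CH2:7]C`, whose middle carbon is C7 and bears H7.

What has to happen for `C[CH:7](C)[CH:1](N)[NH:3][CH:4](N)N` to result? C7-H7 breaks. C1-C7 forms, and that joins the isopropyl group to C1. C4-H7 forms, and that places the hydrogen on the carbon with the two amino groups. C4-N3 drops to a single bond, and in the product no atom bears a formal charge.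

Now you can ask the questions of today. How high is the barrier for this step? And by how much does that number differ when other levels are applied as single points to the same set of optimised structures? A word on conventions comes before any answer: what follows is electronic energy at B3LYP-D3(BJ)/def2-SVP in the gas phase wherever nothing else is named, with each barrier counted from the separated molecules.

Take the differences before the barriers themselves. For the one level, set against B3LYP-D3(BJ)/def2-SVP, M06-2X/def2-TZVP//B3LYP-D3(BJ)/def2-SVP raises the barrier, counted from the separated molecules, by 4.6 kcal/mol, both in electronic energy in the gas phase. For the other, set against B3LYP-D3(BJ)/def2-SVP, ωB97M-V/def2-TZVP//B3LYP-D3(BJ)/def2-SVP raises the barrier, counted from the separated molecules, by 2.9 kcal/mol, both in electronic energy in the gas phase.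

And the barriers, in that order of levels? In the calculation, on the geometries optimised at B3LYP-D3(BJ)/def2-SVP, the saddle point's and those of the minima on both sides, the barrier in electronic energy above the separated molecules in the gas phase comes to 23.8 kcal/mol at B3LYP-D3(BJ)/def2-SVP, 28.4 kcal/mol at M06-2X/def2-TZVP and 26.7 kcal/mol at ωB97M-V/def2-TZVP.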